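Take the groups at the reacting atoms as they are drawn in `C[C:3]1=[C:6](c2cccc(F)c2)[N:1](C)[C:5](=[O:4])[C:2]1=O>>C[C:3](/[C:6](c1cccc(F)c1)=[N:1]/C)=[C:2]=O.[C-:5]#[O+:4]`: N1 carries a methyl group, C6 a fluorophenyl group, C3 a second methyl group, and C5 and C2 each carry a carbonyl oxygen, the one on C5 being O4.

As drawn, from left to right, this step is a loss of carbon monoxide from a pyrrole-2,3-dione to an imidoylketene.

What do you have on the left? One molecule, `C[C:3]1=[C:6](c2cccc(F)c2)[N:1](C)[C:5](=[O:4])[C:2]1=O`, with a five-membered ring made of N1, C5, C2, C3 and C6. What do you have on the right? Two molecules: the open-chain `C/N=C(/C(C)=C=O)c1cccc(F)c1` and carbon monoxide, `[C-:5]#[O+:4]`. The carbon monoxide consists of C5 and O4, with the formal minus charge on C5 and the formal plus charge on O4.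

Which bonds are gone? N1-C5 breaks, and C5-C2 breaks. These are the two ring bonds at C5, and with both gone the ring is open. Which bonds are new? You will find no pair of atoms joined on the right that was unjoined on the left; the new bonds on the product side are extra bonds between atoms already linked. N1-C6 rises to a double bond, and N1 is now an imine nitrogen. C2-C3 rises to a double bond, and C2 then has two double bonds, one to C3 and one to its oxygen: that is the ketene unit. C3-C6 drops to a single bond from the double bond drawn in the ring. C5-O4, drawn double on the left, is drawn triple on the right.

In this class one molecule becomes two; both reaction energies are differences between the separate, relaxed molecules of the two sides, product side less reactant side; everything here is at B3LYP-D3(BJ)/def2-SVP in the gas phase, the geometries and harmonic frequencies too; free energies are for ideal gases at 298.15 K, each species at 1 atm. This step's reaction energy is 42.6 kcal/mol in electronic energy and 26.3 kcal/mol in free energy: a correction of -16.3 kcal/mol. The entropy term alone comes to -13.2 kcal/mol: two molecules move and turn freely where one did, and what was vibration is now free motion; beside the entropy term stands -3.1 kcal/mol of zero-point energy and thermal enthalpy. For the 8,144 computed steps of whatever class in which one molecule becomes two, the largest with 24 non-hydrogen atoms, the corrections have their median at -15.1 kcal/mol; -17.1 kcal/mol to -13.3 kcal/mol holds four in five; a step of an unknown class can go by this: take 15.1 kcal/mol off its electronic reaction energy, give or take 2.0 kcal/mol. That margin comes from the steps counted, most of which lose a small molecule, and does not hold for every class: many steps that split a molecule take off about 18 kcal/mol. In this one class 226 steps are counted: median correction -16.5 kcal/mol, four fifths of them between -17.0 kcal/mol and -15.8 kcal/mol; the step told here stands inside that range. The finer rule puts the reaction energy in free energy of a further step of the class at its electronic reaction energy less 16.5 kcal/mol, margin 0.7 kcal/mol, as far as that range reaches from the median; the two margins come from how far the corrections scatter; the error of the level itself is in neither. On this step, by the count of molecules alone, 42.6 kcal/mol less 15.1 kcal/mol gives 27.5 kcal/mol, 1.2 kcal/mol from the computed 26.3 kcal/mol: inside the count's margin of 2.0 kcal/mol. With the class's median instead, 42.6 kcal/mol less 16.5 kcal/mol makes 26.1 kcal/mol, 0.2 kcal/mol away from the computed 26.3 kcal/mol, inside the class's margin of 0.7 kcal/mol; of the two the class's rule lands nearer. With the geometries unchanged, a better level, ωB97M-V/def2-TZVP, gives this step an electronic reaction energy of +32.0 kcal/mol.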